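Look at what sits on the reacting atoms. In the alkyne `[CH:9]#[C:1]Cc1ccccc1F`, C1 carries a methylene group that leads to a benzene ring, with a fluorine on the ring carbon next to the point of attachment, and C9 carries only a hydrogen. In the other partner, `[CH:2]#[N+:4][CH2-:3]`, C2 carries one hydrogen and a triple bond to N4, N4 bears the positive formal charge, and C3 is a methylene end with the negative one.

What has to happen between them? Write the step out with labels on the reacting atoms: `[CH:2]#[N+:4][CH2-:3].Fc1ccccc1C[C:1]#[CH:9]>>Fc1ccccc1C[C:1]1=[CH:9][CH2:3][N:4]=[CH:2]1`. As drawn, from left to right, this step is a 1,3-dipolar cycloaddition of a nitrile ylide to an alkyne.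

Which atom meets which? You can read the pairing from the labels. C2 joins C1, the alkyne carbon with the methylene group, and C3 joins C9, the alkyne carbon with the hydrogen. Two bonds form, C2-C1 and C3-C9, and the product carries a five-membered ring of C1, C9, C3, N4 and C2. In that drawn ring, N4 has a double bond to C2 and a single bond to C3, and C1 has a double bond to C9.

The saddle point and the minima on both sides were optimised at B3LYP-D3(BJ)/def2-SVP, and every other level here is a single point on those geometries. How high is the barrier at each level? And how far does the number differ from one level to another? Unless something else is named, barriers are counted from the complex of the two partners and given in electronic energy, in the gas phase, at B3LYP-D3(BJ)/def2-SVP.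

Begin with the shifts. In electronic energy in the gas phase, the change from B3LYP-D3(BJ)/def2-SVP to B3LYP/def2-SVP//B3LYP-D3(BJ)/def2-SVP moves the barrier, counted from the complex of the two partners, by 0.2 kcal/mol: the two values count as about the same. For the next name among the levels, in electronic energy in the gas phase, the change from B3LYP-D3(BJ)/def2-SVP to M06-2X/6-31G(d)//B3LYP-D3(BJ)/def2-SVP moves the barrier, counted from the complex of the two partners, by 0.3 kcal/mol: the two values count as about the same. With the other basis set under that name, in electronic energy in the gas phase, the change from B3LYP-D3(BJ)/def2-SVP to M06-2X/def2-TZVP//B3LYP-D3(BJ)/def2-SVP raises the barrier, counted from the complex of the two partners, by 1.8 kcal/mol. Two levels remain, and they share one name. For the first of them, in electronic energy in the gas phase, the change from B3LYP-D3(BJ)/def2-SVP to PBE0-D3(BJ)/def2-SVP//B3LYP-D3(BJ)/def2-SVP lowers the barrier, counted from the complex of the two partners, by 1.3 kcal/mol. For the second, in electronic energy in the gas phase, the change from B3LYP-D3(BJ)/def2-SVP to PBE0-D3(BJ)/def2-TZVP//B3LYP-D3(BJ)/def2-SVP moves the barrier, counted from the complex of the two partners, by 0.6 kcal/mol: the two values count as about the same.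

What, then, are the barriers themselves? The barrier in electronic energy above the complex of the two partners in the gas phase, always with the saddle point and the minima on both sides as optimised at B3LYP-D3(BJ)/def2-SVP, comes to 12.1 kcal/mol at B3LYP-D3(BJ)/def2-SVP, 12.3 kcal/mol at B3LYP/def2-SVP, 12.4 kcal/mol at M06-2X/6-31G(d), 13.9 kcal/mol at M06-2X/def2-TZVP, 10.8 kcal/mol at PBE0-D3(BJ)/def2-SVP and 11.5 kcal/mol at PBE0-D3(BJ)/def2-TZVP.

And the two ends of the path, how far apart do they lie? Start again from the level of the optimisation, where the calculation has a reaction energy of -86.9 kcal/mol between the minima at the two ends of the path, in electronic energy at B3LYP-D3(BJ)/def2-SVP in the gas phase. Next comes a reaction energy of -86.9 kcal/mol between the minima at the two ends of the path, in electronic energy at B3LYP/def2-SVP//B3LYP-D3(BJ)/def2-SVP in the gas phase. The following level gives a reaction energy of -93.2 kcal/mol between the minima at the two ends of the path, in electronic energy at M06-2X/6-31G(d)//B3LYP-D3(BJ)/def2-SVP in the gas phase. Its partner with the other basis set gives a reaction energy of -85.8 kcal/mol between the minima at the two ends of the path, in electronic energy at M06-2X/def2-TZVP//B3LYP-D3(BJ)/def2-SVP in the gas phase. Of the last two levels, one has a reaction energy of -97.7 kcal/mol between the minima at the two ends of the path, in electronic energy at PBE0-D3(BJ)/def2-SVP//B3LYP-D3(BJ)/def2-SVP in the gas phase. The other has a reaction energy of -94.3 kcal/mol between the minima at the two ends of the path, in electronic energy at PBE0-D3(BJ)/def2-TZVP//B3LYP-D3(BJ)/def2-SVP in the gas phase.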